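Let us start with what is drawn. The reactant is `CC(NCO)=C(N)N`, with labels `C[C:6](=[C:9](N)N)[NH:5][CH2:1][OH:3]`. C1 is a methylene carbon that carries the hydroxyl oxygen O3 and is bonded to N5. N5 bears one hydrogen and sits on C6, which also carries a methyl group. C6 is doubly bonded to C9, and C9 carries two amino groups. The product is `C/[C:6]([C:9](N)(N)[OH:3])=[NH+:5]/[CH2-:1]`. In it the hydroxyl group stands on C9, next to the two amino groups, N5 is drawn with a positive formal charge and C1 with a negative one.

So two bonds are at issue as drawn. C9-O3 forms, and C1-O3 breaks. Between those ends, C9-C6 drops to a single bond and N5-C6 rises to a double bond. The reacting atoms O3, C1, N5, C6 and C9 make a ring of five atoms at the transition state.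

What would one say with only the whiteboard? The forecaster reasoned that the hydroxyl group is a poor leaving group. It reasoned that C1 ends as a carbanion without any stabilizing substituent beside a cationic nitrogen, and that such charge separation should be costly in the gas phase. From this the forecaster concluded that the barrier should be high. The forecaster thought that the product would lie high in energy, so that the transition state should sit close to it and be late. It reasoned that C9 must reach O3 through an awkward cyclic arrangement while the hydroxyl departs, so C1-O3 was expected to change before C9-O3. The forecaster pictured all of this as one continuous stage, without a second one.

Now we walk the path. Two conventions before any number: energies are given in electronic energy at B3LYP-D3(BJ)/def2-SVP in the gas phase, unless something else is named, and a barrier is counted from the minimum at the reactant end of the path; and by bond order is meant the Wiberg bond order in the IAO basis, by charge the IAO charge.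

We look at where O3 stands between its two carbons near the start of the stretch: at 2% of the stretch of the path in which the bonds change the electronic energy at B3LYP-D3(BJ)/def2-SVP in the gas phase is 47.0 kcal/mol above the minimum at the reactant end of the path, with C9-O3 at 2.25 Å (bond order 0.08), C1-O3 at 1.45 Å (0.90).

Next we ask how O3 is shared between C1 and C9 close to the top: at 51% of that stretch the energy is 69.1 kcal/mol, with C9-O3 at 1.76 Å (bond order 0.51), C1-O3 at 1.78 Å (0.53).

How high is the top itself? The calculation gives a barrier of 69.5 kcal/mol in electronic energy above the minimum at the reactant end of the path at B3LYP-D3(BJ)/def2-SVP in the gas phase. On the same geometry it gives a barrier of 69.3 kcal/mol in electronic energy above the minimum at the reactant end of the path at ωB97M-V/def2-TZVP//B3LYP-D3(BJ)/def2-SVP in the gas phase. On the height: the blind forecast of 46.0 kcal/mol for the barrier in electronic energy above the minimum at the reactant end of the path at B3LYP-D3(BJ)/def2-SVP in the gas phase came out 23.5 kcal/mol too low.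

Where on the path does the top lie? The calculation places it so: the transition state comes at 55% of the stretch of the path in which the bonds change. On the position: the blind forecast that the transition state would be late does not hold: judged by how far the bond changes have come, the transition state is central.

Which of the two bonds to oxygen moves when? For the new bond, C9-O3 reaches half of its change at 47% of the stretch of the path in which the bonds change. For the old bond, C1-O3 reaches half of its change at 55% of that stretch. On the sequence: the blind forecast that C1-O3 would change before C9-O3 along the path has the numbers leaning against it: they put C9-O3 ahead, though not by enough on every measure for a firm call.

And on the number of stages: the forecast that the path would run in one stage holds: the path has a single stage.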